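Consider the rearrangement `C[O:8][CH:5](N)[C:2](C)(O)[OH:3]>>C[O:8][C:2](C)(O)[CH:5](N)[OH:3]`, in which a methoxy oxygen and a hydroxyl oxygen exchange places on two neighbouring carbons. How high is the barrier, and where does the transition state stand between the two sides? For the convention: energies are given in electronic energy at B3LYP-D3/TZVP in the gas phase, unless something else is named, and a barrier is counted from the reactant as the data set optimised it on its own. The energies are the RGD1 data set's own, at B3LYP-D3/TZVP; the set assigned the saddle point to this reaction with a trained classifier and reports no path followed from it at a DFT level; bond orders and charges are ours, at B3LYP-D3(BJ)/def2-SVP on the data set's geometries.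

Which bonds change? In the reactant `C[O:8][CH:5](N)[C:2](C)(O)[OH:3]` the methoxy oxygen O8 is bonded to C5, the carbon that also bears the amino group and one hydrogen. The hydroxyl oxygen O3 is bonded to C2, which also bears a methyl group and a second hydroxyl group. In the product `C[O:8][C:2](C)(O)[CH:5](N)[OH:3]` the two oxygens have swapped carbons. So C2-O8 forms and C5-O3 forms, while C2-O3 breaks and C5-O8 breaks. The bond between C2 and C5 stays, and no bond to hydrogen changes.

What kind of transition state is this? The reacting atoms C2, O3, C5 and O8 form a ring of four atoms. The two sides are isomers with the same kinds of bonds.

What would one expect for the barrier? The forecaster reasoned that a product so like the reactant would give no real pull in either direction. It reasoned that the cost should therefore come from poor overlap in the four-membered arrangement. The forecaster thought that the amino group on C5 and the second hydroxyl on C2 could support positive character on the two carbons, and that the methyl group would help as well. Even so, it expected the exchange of two heavy groups to be costly.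

How high is the barrier? The calculation gives a 69.3 kcal/mol barrier in electronic energy at B3LYP-D3/TZVP in the gas phase (above the reactant as the data set optimised it on its own). On the barrier: the blind forecast of 46.0 kcal/mol for the barrier in electronic energy at B3LYP-D3/TZVP in the gas phase (above the reactant as the data set optimised it on its own) came out 23.3 kcal/mol too low.

What lies on the other side? The calculation gives a reaction energy of -3.5 kcal/mol in electronic energy at B3LYP-D3/TZVP in the gas phase (between the molecules of the two sides, each as the data set optimised it on its own). For the way back it gives a reverse barrier in electronic energy at B3LYP-D3/TZVP in the gas phase (above the product as the data set optimised it on its own) that comes to 72.8 kcal/mol.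

What would one expect for the geometry at C5? The forecaster pictured both oxygens bridging the two carbons roughly evenly. It reasoned that C5 should be the more cation-like carbon, so that it would keep its methoxy oxygen closer than the incoming hydroxyl oxygen.

How long are the four bonds at the saddle point? The calculation gives C2-O8 at 2.21 Å and C5-O3 at 1.87 Å and C2-O3 at 2.13 Å and C5-O8 at 1.92 Å at the transition state. On the bond that forms at C5: the forecast of 2.05 Å for C5-O3 came out 0.18 Å too long. On the bond that breaks at C5: the forecast of 1.95 Å for C5-O8 came out 0.03 Å too long, which counts as a hit.

How far has each bond changed? Here by bond order is meant the Wiberg bond order in the IAO basis, by charge the IAO charge, at B3LYP-D3(BJ)/def2-SVP on the data set's geometries. At C2, C2-O3 has made 78% of its change in bond order at the transition state, and C2-O8 has made 16% of its change in bond order. At C5, C5-O8 has made 61% of its change in bond order, and C5-O3 has made 45% of its change in bond order. The two carbons can be set side by side through their charges: the calculation gives a charge of 0.44 e on C2 and a charge of 0.19 e on C5. By these charges, the forecaster's guess that C5 would be the more cation-like carbon did not hold.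

Where does the saddle point stand overall? The calculation finds that on average the four forming and breaking bonds stand at 50% of their change in bond order, and the saddle point is central.

The answer: a barrier of 69.3 kcal/mol in electronic energy at B3LYP-D3/TZVP in the gas phase (above the reactant as the data set optimised it on its own); a central transition state.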